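Both reactions start from the same reagent, `[BH3-:9][NH3+:4]`, in which H4 sits on N4 and H9 sits on B9. The partner is a methyl ketone, `C[C:8](=[O:5])CC1OCCO1` in one reaction and `C[C:8](=[O:5])CC(F)F` in the other. In each ketone C8 is the carbonyl carbon, double-bonded to O5, and it bears a methyl group and a methylene group. As drawn, H4-O5 and H9-C8 form, while H4-N4 and B9-H9 break, and C8-O5 drops to a single bond. The products are `BN` and an alcohol, `C[C@H](O)CC1OCCO1` or `C[C@@H](O)CC(F)F`.

The change lies in the group on the methylene: a dioxolane ring in one member and a difluoromethyl group in the other. Neither group stands on a reacting atom, and the methylene lies between the group and C8.

What should that change do to the barrier? The forecaster pictured hydride attack on C8 as the decisive part of the transfer. It reasoned that a more positive C8 should mean a lower barrier. The two fluorines were expected to pull density through the methylene and leave C8 more positive. The forecaster judged the dioxolane oxygens to be weaker at this pull, and it thought their lone pairs would partly donate back. A contact from those oxygens to a hydrogen on N4 might offset some of this, but the forecaster judged that contact too weak to count. The forecaster expected the difluoromethyl ketone to have the lower barrier, and it reasoned that the intervening methylene would damp the gap between the members.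

What follows is electronic energy at ωB97M-V/def2-TZVP on geometries from B3LYP-D3(BJ)/def2-SVP in the gas phase wherever nothing else is named, with each barrier counted from the separated molecules. The blind forecast that the difluoromethyl member would have the lower barrier holds: the barrier in electronic energy above the separated molecules at ωB97M-V/def2-TZVP//B3LYP-D3(BJ)/def2-SVP in the gas phase for the difluoromethyl member, 4.4 kcal/mol, is lower than that for the 1,3-dioxolan-2-yl member, 7.0 kcal/mol. As for the size of the gap, the blind forecast of 1.5 kcal/mol for the gap by which the difluoromethyl member would lie below the other, both barriers taken in electronic energy above the separated molecules at ωB97M-V/def2-TZVP//B3LYP-D3(BJ)/def2-SVP in the gas phase, came out 1.1 kcal/mol too small, which counts as a hit. Stated from one member to the other, the barrier in electronic energy above the separated molecules at ωB97M-V/def2-TZVP//B3LYP-D3(BJ)/def2-SVP in the gas phase of the difluoromethyl member lies 2.6 kcal/mol below that of the 1,3-dioxolan-2-yl member.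

The bond orders are of Wiberg's kind, in the IAO basis, at B3LYP-D3(BJ)/def2-SVP. How far have the bonds come at each transition state? The transition state is early in both members.

The methylene that carries the group is bonded to C8. The bond to ask about next is H9-C8. H9-C8 at the transition state of the difluoromethyl member, 1.37 Å, is shorter than that bond at the transition state of the 1,3-dioxolan-2-yl member, 1.41 Å. O5 is the other atom of the carbonyl, and H4-O5 is the next question. H4-O5 at the transition state of the 1,3-dioxolan-2-yl member, 1.32 Å, is shorter than that bond at the transition state of the difluoromethyl member, 1.38 Å.

What of the bonds that break, H4-N4 and B9-H9? The four distances can now stand side by side. The ketone with the ring shows lengths of 1.32 Å for H4-O5 and 1.41 Å for H9-C8 and 1.18 Å for H4-N4 and 1.35 Å for B9-H9 at the transition state of the 1,3-dioxolan-2-yl member. At the transition state of the 1,3-dioxolan-2-yl member, H4-O5 and H4-N4 are about equally far along, and B9-H9 and H9-C8 are about equally far along at the transition state of the 1,3-dioxolan-2-yl member.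

The difluoromethyl ketone shows lengths of 1.38 Å for H4-O5 and 1.37 Å for H9-C8 and 1.15 Å for H4-N4 and 1.37 Å for B9-H9 at the transition state of the difluoromethyl member. At the transition state of the difluoromethyl member, H4-O5 and H4-N4 are about equally far along, and at the transition state of the difluoromethyl member, B9-H9 and H9-C8 are about equally far along. Two other comparisons concern B9-H9 here: B9-H9 is further along than H4-O5 at the transition state of the difluoromethyl member, and at the transition state of the difluoromethyl member, H4-N4 is less advanced than B9-H9.

Which quantities stay put between the members? The two members are about the same in the B9-H9 distance, the mean share of their change in bond order that the four forming and breaking bonds have made and the synchronicity, all at the transition state.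

Where does the step end? The reaction energy in electronic energy between the separate, relaxed molecules of the two sides at ωB97M-V/def2-TZVP//B3LYP-D3(BJ)/def2-SVP in the gas phase for the 1,3-dioxolan-2-yl member, -21.4 kcal/mol, and that for the difluoromethyl member, -21.8 kcal/mol, are about the same.

Which barriers does the functional behind the geometries give? The barrier in electronic energy above the separated molecules at B3LYP-D3(BJ)/def2-SVP in the gas phase for the difluoromethyl member, -2.6 kcal/mol, is lower than that for the 1,3-dioxolan-2-yl member, 0.8 kcal/mol.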